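At the reactant end of the path, before any bond has started to change, there is one molecule, and the step as drawn runs from it to one product: `N#Cc1cc[c:5]([N+:2]#[C-:7])cc1>>N#Cc1cc[c:5]([C:7]#[N:2])cc1`. The step drawn here, read from left to right, is a rearrangement of an isocyanide to a nitrile.

What is the molecule at this end? It is a benzene ring of six carbons that carries two groups on opposite ring positions: a cyano group on one carbon and an isocyano group on the other. The ring carbon of the isocyano group is C5. C5 carries N2, and N2 is joined by a triple bond to C7, the terminal atom of the group. As drawn, N2 bears a formal positive charge and C7 a formal negative charge.

What stands at the other end? The same ring, now with a cyano group on each of the two opposite positions. The two groups are alike as drawn, and the product shows no formal charges. No atom enters or leaves: both sides hold eight carbons, two nitrogens and four hydrogens.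

Which bonds change? There are two. C5-C7 forms and C5-N2 breaks, in the same step. A triple bond between N2 and C7 is drawn on both sides, so these two atoms stay joined. Along the chain, the atoms run C5, N2, C7 in the reactant and C5, C7, N2 in the product.

What does this do to each labelled atom? C7 is bonded to N2 alone in the reactant, and to both N2 and C5 in the product. N2 is bonded to both C5 and C7 in the reactant, and to C7 alone in the product, where it is the terminal atom. C5 keeps its two ring neighbours and exchanges its one outside partner, N2, for C7.

What else sits on or next to these atoms? N2 and C7 carry nothing beyond each other and C5. The two ring neighbours of C5 each bear one hydrogen. Two ring carbons lie between C5 and the carbon that bears the cyano group on either way round the ring, and that group stands opposite C5 on both sides of the arrow. The atoms to follow along the path are C5, N2 and C7.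

Energies are electronic, at B3LYP-D3(BJ)/def2-SVP in the gas phase, counted from the minimum at the reactant end of the path; how far a bond has come means the share made of its change in Wiberg bond order between the path's two ends. The step has a barrier of 42.4 kcal/mol and a reaction energy of -18.8 kcal/mol. At the saddle point C5-C7 measures 1.64 Å (bond order 0.67) and C5-N2 measures 1.76 Å (bond order 0.47).

At the saddle point the two forming and breaking bonds have come 59% of their way on the mean; its class, 195 steps computed alike, has a median of 61%, with eight of ten from 53% to 62%: this step lies inside that span. Beside two other classes computed alike, from the most downhill on, each with its median reaction energy and the median of how far the bonds have come at its saddle points: a 1,3-dipolar cycloaddition of a nitrile imine to an alkene, 273 steps: -56.0 kcal/mol, 23%; this step's class, 195 steps: -19.3 kcal/mol, 61%; a Nazarov cyclisation, 34 steps: -2.8 kcal/mol, 45%. In this step's class the bonds have come within 8 points of the class's median in eight of ten or more of the steps: so much to allow for on a next step of the class.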